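Let us start with what the forecaster has in front of it: the two drawn structures, the two bonds that change, the level and the medium. What it lacks is every number of the calculation. On the board we have the oxime `O[C@@H]1CC/C1=[N:9]/[OH:8]` going to `O[C@@H]1CC[C+]1[NH:9][O-:8]`. H8 sits on O8, and O8 is bonded directly to N9. O8-H8 breaks and N9-H8 forms, while the four-membered carbon ring and its hydroxyl group stay as drawn.

Now the forecaster's line of thought. The forecaster reasoned that the hydrogen has to bridge two atoms that are themselves bonded to each other. It reasoned that the angle at the hydrogen would be very acute and that both partial bonds would be badly bent. That bending was expected to be the main cost of the step. The forecaster thought that the product lies above the reactant, and it expected this to add to the barrier. The neighbouring hydroxyl group was expected to give some help to the emerging oxide and to take a part of the cost back. For the geometry, the forecaster pictured the hydrogen roughly midway between its two heavy neighbours. Both partial bonds should then be stretched to a like extent, with the breaking bond expected to be the slightly longer one. The forecaster judged that such a transition state would be central.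

We turn to the calculated structures, geometry before energy. In the reactant minimum we find an O8-H8 distance of 0.97 Å at the reactant end of the path. At the saddle point the same bond shows an O8-H8 distance of 1.30 Å at the transition state. The forecast of 1.27 Å for O8-H8 came out 0.03 Å too short, which counts as a hit. The new bond comes next, and the optimised saddle point has an N9-H8 distance of 1.13 Å. On this length, the forecast of 1.23 Å for N9-H8 came out 0.10 Å too long, which counts as a hit. For reference, the product minimum shows an N9-H8 distance of 1.04 Å at the product end of the path.

How high is the climb? A word on conventions is due here: unless something else is named, an energy here is an electronic energy at M06-2X/def2-TZVP on geometries from B3LYP-D3(BJ)/def2-SVP in the gas phase, and a barrier is counted from the minimum at the reactant end of the path. The calculation gives a barrier of 56.6 kcal/mol in electronic energy above the minimum at the reactant end of the path at M06-2X/def2-TZVP//B3LYP-D3(BJ)/def2-SVP in the gas phase. The blind forecast of 58.0 kcal/mol for the barrier in electronic energy above the minimum at the reactant end of the path at M06-2X/def2-TZVP//B3LYP-D3(BJ)/def2-SVP in the gas phase came out 1.4 kcal/mol too high, which counts as a hit. Across the whole step it finds a 12.3 kcal/mol reaction energy in electronic energy between the minima at the two ends of the path at M06-2X/def2-TZVP//B3LYP-D3(BJ)/def2-SVP in the gas phase.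

What remains is where on the path the saddle point sits, and for that we look at bond orders; charges are IAO charges and bond orders are Wiberg bond orders in the IAO basis, at B3LYP-D3(BJ)/def2-SVP. The two partial bonds carry a bond order of 0.54 for N9-H8 at the transition state and a bond order of 0.28 for O8-H8. Counted as progress, N9-H8 has covered 64% of the way to its product bond order, and O8-H8 has covered 72% of the way to its product bond order. On average the two forming and breaking bonds stand at 68% of their change in bond order. As to the position of the saddle point, the blind forecast that the transition state would be central does not hold: the transition state is late.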